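The ring of atoms in which the bonds change belongs to this reaction as drawn: `C/[CH:8]=[S+:9]/[O-:1].CO[CH:7]=[CH2:3]>>CO[C@@H:7]1[O:1][S:9][C@@H:8](C)[CH2:3]1`. At the transition state the reacting atoms O1, S9, C8, C3 and C7 form a ring of five atoms, and the shape is exo.

What does each partner bring to that ring? The sulfur partner, `C/[CH:8]=[S+:9]/[O-:1]`, brings a chain of three atoms. C8 carries a methyl group and one hydrogen and is double-bonded to S9, and S9 is joined to O1. S9 bears a formal positive charge and O1 a formal negative charge. The alkene partner, `CO[CH:7]=[CH2:3]`, brings two atoms. C7 carries a methoxy group and one hydrogen, and C3 is a methylene end.

Which ends meet? The labels answer this one: two bonds form, and they join the two ends of the chain to the two alkene carbons. C8-C3 forms at the methylene end. O1-C7 forms at the carbon with the methoxy group, and C7 then holds two oxygen atoms.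

What becomes of the old double bonds? C8-S9 drops to a single bond. C3-C7 drops to a single bond as well.

What stands at the end of the step? The product is `CO[C@@H:7]1[O:1][S:9][C@@H:8](C)[CH2:3]1`, a saturated ring of five atoms running C7, O1, S9, C8, C3 and back to C7. The methoxy group stays on C7 and the methyl group stays on C8, with the ring methylene C3 between them. S9 has two single bonds, one to O1 and one to C8, and the drawn product carries no formal charge.

How high does the path stand on the way to this ring?

Each number in a solvent rests on single points at the gas-phase geometries, in electronic energy at B3LYP-D3(BJ)/def2-SVP, and is set against the gas phase; the barrier is counted from the complex of the two partners; up to 0.5 kcal/mol counts as about the same.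

The calculation finds a barrier of 12.3 kcal/mol in the gas phase for this step.

Acetonitrile lowers the barrier by 0.5 kcal/mol in the conductor-like model and lowers it by 1.0 kcal/mol in SMD: the first counts as about the same as in the gas phase.

Toluene lowers the barrier by 0.3 kcal/mol in the conductor-like model and lowers it by 0.7 kcal/mol in SMD: the first counts as about the same as in the gas phase.

Acetonitrile and toluene leave the barrier about where the other does, 0.2 kcal/mol apart, both in the conductor-like model.

By charge is meant the IAO charge.

The labelled atoms are O1, S9 and C8 of the sulfur partner and C7 and C3 of the alkene partner, and at them C8-C3 and O1-C7 form, C8-S9 drops to a single bond, C3-C7 drops to a single bond, and S9-O1 is drawn single on both sides.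

At the transition state the labelled atoms bear 0.31 e less charge, signs aside, than at the reactant end of the path. Take 100 steps computed alike whose labelled atoms bear over 0.10 e less charge, signs aside, at the transition state: acetonitrile in the conductor-like model lowers the barrier in 31 of them, leaves it about the same in 36 and raises it in 33; this step is among the 36 with about the same barrier; in SMD acetonitrile lowers this step's barrier.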